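`[cH:6]1[c:3]2c(o[n:1][c:9]2-[c:7]2[c:8]([F:4])ccc[cH:5]2)cc(c1Br)OCC(=O)O`

Start with the rings. A benzene ring is fused to a five-membered ring holding an oxygen and N1, and that five-membered ring carries at C9 a second benzene ring, joined by the single bond C7-C9. C9 sits between N1 and C3, C3 is a fusion carbon, and H6 sits on the ring carbon beside C3. The fused benzene ring also bears a bromine and an ether side chain ending in an acid. Here is the molecule: `[cH:6]1[c:3]2c(o[n:1][c:9]2-[c:7]2[c:8]([F:4])ccc[cH:5]2)cc(c1Br)OCC(=O)O` A neural network potential named OrbMol v2 provided both geometries and energies. You asked what it costs the fluorinated ring to turn, and the moving part is C7-C9. No bond forms or breaks: this is a rotation about the bond between two aromatic rings, through the plane. What sits around the axis? Around C7-C9, C8 bears a fluorine, C5 bears a hydrogen, C3 belongs to a fused ring and N1 is bare. At the transition state C8 faces N1 and C5 faces C3.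

The forecaster looked only at the drawing and reasoned that conjugation across C7-C9 would favour flatness, though only weakly, because the link joined aromatic systems. In the flat form, the forecaster saw H5 on C5 pointing into the bay formed by C3 and the peri hydrogen H6, a hydrogen–hydrogen clash like that of a twisted biaryl, somewhat eased by the wider exterior angles of the five-membered ring. On the other side, F4 on C8 sat beside N1, where there was little bulk because the nitrogen carried no hydrogen, yet the fluorine and nitrogen lone pairs repelled each other and penalised flatness further. The forecaster therefore judged that the start would be clearly twisted, a little beyond an unsubstituted phenyl, because the ortho fluorine added repulsion whichever way it faced. The bromine, the ether side chain and the acid sat far away and were thought to matter hardly at all, apart from small electronic effects. Conjugation recovered in the flat form was taken to offset part of the strain, and the forecaster settled on a small barrier.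

Now take the calculation in order, beginning with the angle between the rings. The twist of one ring against the other reads 0° at the saddle point, against about 45° in the form it leaves and about 45° in the form it reaches. The guess for the twist at the start, 42°, lay about 3° too narrow. The torsion C8-C7-C9-C3 is 180° in the transition state. A second flat form, C8 beside C3, was left out. What about the frame at the axis? C7-C9 is 1.47 Å in the form it leaves, 1.48 Å at the saddle and 1.47 Å in the form it reaches. The angle C7-C9-C3 moves from 127° in the form it leaves to 129° at the saddle point and to 127° in the form it reaches. Turn next to the contacts the forecaster singled out. At the transition state, where C8 meets N1, F4···N1 is down to 2.62 Å. Where C5 passes C3, H5···H6 closes to 1.90 Å at the transition state. And what did the turn cost? The measure is gas-phase electronic energy, from the starting minimum. The calculation yields a barrier of 2.7 kcal/mol. The path was traced from a single starting conformer. The end lies at 0.1 kcal/mol against the start, which counts as level. The potential stands in for ωB97M-V/def2-TZVPD. The forecast of 2.8 kcal/mol for the barrier came out 0.1 kcal/mol too high.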